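The diazo compound `COC(=O)[C:7](C(C)=O)=[N+:3]=[N-:5]` has two carbonyl groups on its carbon C7: a methyl ester group and an acetyl group. C7 carries no hydrogen. The two nitrogens are attached to C7 as a chain, with N3 bonded to C7 and N5 at the open end. As drawn, N3 has the formal plus charge and N5 the formal minus charge. The alkyne `C[C:1]#[C:6]Br` has a methyl group on C1 and a bromine atom on C6, and neither alkyne carbon carries a hydrogen.

The whole reaction as drawn is `COC(=O)[C:7](C(C)=O)=[N+:3]=[N-:5].C[C:1]#[C:6]Br>>COC(=O)[C@:7]1(C(C)=O)[N:3]=[N:5][C:1](C)=[C:6]1Br`. The step drawn here, read from left to right, is a 1,3-dipolar cycloaddition of a diazo compound to an alkyne.

Now read the two sides of the arrow against each other. The chain C7, N3, N5 has two ends, and the alkyne has two carbons, and each end of the chain meets one of those carbons. C7, the carbon with the two carbonyl groups, meets C6, the carbon with the bromine, and the new bond C7-C6 forms. N5, the open end of the chain, meets C1, the carbon with the methyl group, and the new bond N5-C1 forms. These are the two bonds that form, and every atom of both molecules ends up in the product `COC(=O)[C@:7]1(C(C)=O)[N:3]=[N:5][C:1](C)=[C:6]1Br`.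

The bonds already present change as well. C7-N3 drops to a single bond. C6-C1, a triple bond in the alkyne, is a double bond in the product. N3-N5 is drawn as a double bond on both sides of the arrow. The formal charges on the nitrogens are gone from the drawing of the product.

The ring of the product runs from C7 through N3, N5, C1 and C6 back to C7. The ester and acetyl groups come through unchanged and stay on C7, which now has four different neighbours and is drawn as a stereocentre. The bromine stays on C6 and the methyl group stays on C1, and these two carbons now share the ring's carbon-carbon double bond. At the saddle point the reacting atoms form a ring of five atoms. How far have C7-C6 and N5-C1 come by then?

Energies are electronic, at B3LYP-D3(BJ)/def2-SVP in the gas phase, counted from the complex of the two partners; how far a bond has come means the share made of its change in Wiberg bond order between the path's two ends. The barrier comes to 23.7 kcal/mol, the reaction energy to -39.7 kcal/mol. At the saddle point C7-C6 measures 2.30 Å (bond order 0.27) and N5-C1 measures 2.18 Å (bond order 0.30). On the mean the two forming bonds have come 27% of their way at the saddle point; the 233 steps of its class computed alike show a median of 27%, eight of ten between 23% and 30%: this step lies inside that span. Of these steps the half with a reaction energy of -44.0 kcal/mol or under has its saddle points at a median of 25%, the other half at 28%: in this class the bonds have come less far at the saddle points of the more downhill steps; this step is of the less downhill half. Three classes computed alike, in the order of their median reaction energies, each with that median and with the median of how far the bonds have come at its saddle points: this step's class, 233 steps: -44.0 kcal/mol, 27%; a [3,3]-sigmatropic rearrangement of an allylic imidate to an amide (the Overman type), 90 steps: -19.1 kcal/mol, 45%; a [1,7]-sigmatropic hydrogen shift, 67 steps: -3.7 kcal/mol, 49%. Within 4 points of the median of this step's class: there lie eight of ten or more of its steps, and so much a next step of the class has to allow for; less far the more downhill that next step is.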